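`C[C:6](C)=[O+:7][O-:9].Clc1cccc(C[SH:4])c1`

The bonds at issue are C6-S4, O9-H4 and S4-H4, and the labelled step that holds them is `C[C:6](C)=[O+:7][O-:9].Clc1cccc(C[SH:4])c1>>C[C:6](C)([O:7][OH:9])[S:4]Cc1cccc(Cl)c1`.

As drawn, from left to right, this step is an addition of the S-H bond of a single thiol molecule across a carbonyl oxide, computed in the gas phase.

On the left stand two molecules. The carbonyl oxide `C[C:6](C)=[O+:7][O-:9]` has C6 joined to two methyl groups and doubly bonded to O7; O7 carries the formal positive charge and is joined to the terminal O9, which carries the formal negative charge. The thiol `[SH:4]Cc1cccc(Cl)c1` has S4 bonded to H4 and to a methylene carbon attached to a benzene ring; the ring bears a chlorine atom meta to that methylene group. On the right stands one molecule, `C[C:6](C)([O:7][OH:9])[S:4]Cc1cccc(Cl)c1`. C6-S4 and O9-H4 are the new bonds, and S4-H4 is gone: H4 passes from S4 to O9. C6-O7 drops to a single bond, and neither formal charge remains in the drawing. C6 has four single bonds on this side, with sulfur and oxygen both among its neighbours. O7 and O9 make up a hydroperoxide group on C6, and S4, bridging C6 and the methylene carbon, is the sulfur of a sulfide.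

The comparison is of electronic energies in the gas phase; both levels are run on one set of geometries, from B3LYP-D3(BJ)/def2-SVP; by reaction energy is meant the difference between the separate, relaxed molecules of the two sides. The reaction energy of this step is -44.1 kcal/mol at M06-2X/def2-TZVP, -43.2 kcal/mol at ωB97M-V/def2-TZVP; that is a shift of +0.9 kcal/mol. In this class, with 92 steps counted, the shift has a median of +0.9 kcal/mol, eight of ten from +0.7 kcal/mol to +1.2 kcal/mol; among those counted, this step lies inside that span. With a further step of this class in hand, the estimate of the reaction energy at ωB97M-V/def2-TZVP is the value at M06-2X/def2-TZVP plus 0.9 kcal/mol, with a margin of 0.3 kcal/mol, as far as that span reaches from the median; that margin is on the change of level alone. On this step -44.1 kcal/mol plus 0.9 kcal/mol gives -43.2 kcal/mol, which is the value computed at ωB97M-V/def2-TZVP to the tenth; the rule aside, 0.9 kcal/mol separates the value at M06-2X/def2-TZVP from the value at ωB97M-V/def2-TZVP.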